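`COC[Si:4](C)(C)[N:8](C)[C:1](C)=[O:7]>>COC[Si:4](C)(C)[O:7]/[C:1](C)=[N:8]/C`

`C[C:1](=[O:7])[N:8](C)[Si:4](C)(C)c1ccoc1>>C/[C:1]([O:7][Si:4](C)(C)c1ccoc1)=[N:8]\C`

Taken from left to right as drawn, the one reaction is a 1,3-shift of a silyl group from nitrogen to oxygen and so is the other.

Both reactions share one frame: a silicon atom, Si4, that carries two methyl groups, and a chain of N8, C1 and O7 in which N8 and C1 each bear a methyl group. The left-hand side of the methoxymethyl member, like that of the 3-furyl member, is an amide whose nitrogen carries the silyl group. The right-hand side of each is an isomer of that amide, with the silyl group on oxygen. The right-hand side has the Si4-O7 bond, which the left-hand side lacks, and the Si4-N8 bond is gone. In the same step N8-C1 rises to a double bond and C1-O7 drops to a single bond. The one group changed from member to member is the remaining substituent on Si4. On both sides of each reaction it stands directly on Si4, an atom whose bonds change, and it is attached there through carbon. The methoxymethyl group is joined through its methylene carbon, which bears a methoxy group. The 3-furyl group is a five-membered ring with one oxygen atom, joined through a ring carbon.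

Two reaction energies within 1.0 kcal/mol of each other are too close to call; otherwise the more negative one is named as the lower; for both members the reaction energy is taken between the reactant and the product, each at its lowest located minimum, right-hand side less left-hand side; neither kind of energy has structures of its own: structures and harmonic frequencies are those of B3LYP-D3(BJ)/def2-SVP; only the kind of energy changes; level and medium stay B3LYP-D3(BJ)/def2-SVP and the gas phase; free energy is meant at 298.15 K, with each molecule as an ideal gas at 1 atm.

The methoxymethyl member has a reaction energy of 5.9 kcal/mol in electronic energy, the 3-furyl member one of 4.6 kcal/mol: a difference of 1.3 kcal/mol, and the 3-furyl member lies lower.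

In free energy the methoxymethyl member shows a reaction energy of 3.4 kcal/mol, the 3-furyl member one of 3.3 kcal/mol; neither is named as the lower, since 0.1 kcal/mol is too close to call.

The 3-furyl member's reaction energy less the methoxymethyl member's equals the energy of an exchange on paper, in which the 3-furyl member's reaction runs forwards and the methoxymethyl member's backwards.

The step from electronic energy to free energy changes the reaction energy of the methoxymethyl member by -2.5 kcal/mol and that of the 3-furyl member by -1.3 kcal/mol; that takes the difference from -1.3 kcal/mol to -0.1 kcal/mol: a change of 1.2 kcal/mol.

The count for this class covers 216 pairs built from 160 reactions: a pair's difference changes by a median of 0.5 kcal/mol, against 0.9 kcal/mol for a reaction energy alone, both as sizes; in eight pairs out of ten the change is 1.0 kcal/mol or less; a lower member is named in electronic energy in 95 pairs; in free energy that member stays lower in 66, gives way in none, and the call is too close in 29; this pair is part of that count.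

Given a further pair from this class, take the difference as it stands in electronic energy and use that value in free energy: eight pairs out of ten stay within 1.0 kcal/mol; the lower member stays the lower in 66 of 95 pairs that can be ranked; single reaction energies are shifted more, but less than twice as much: 0.9 kcal/mol against 0.5 kcal/mol in the median; the counts compare one setting with the other and give no verdict on the harmonic treatment.

Carried over unchanged, this pair's difference would be off by 1.2 kcal/mol, outside the 1.0 kcal/mol allowed; in electronic energy the lower reaction energy belongs to the 3-furyl member; in free energy the call is too close.

How often such an estimate holds was counted on some computed cases of the class; for further cases it may hold less often.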